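`COC(=O)c1ccc([S@:2](=[O:6])[S:8][CH:5](C)C)cc1`

Start with the groups on the reacting atoms, as you can read them off the drawing. S2 carries a benzene ring, the doubly bound oxygen O6 and a second sulfur, S8. S8 is joined to C5, and C5 carries two methyl groups and the hydrogen H5. Here is the reaction you are looking at: `COC(=O)c1ccc([S@:2](=[O:6])[S:8][CH:5](C)C)cc1>>COC(=O)c1ccc([S:2][OH:6])cc1.C[C:5](C)=[S:8]`. The step drawn here, read from left to right, is a syn elimination of a thiosulfinate over five centres, giving a thiocarbonyl compound and a sulfenic acid.

What is the reactant? It is a single molecule with two sulfur atoms linked in a chain between the benzene ring and C5. The ring also has a methyl ester group, para to S2. S2 has a stereo mark in the drawing, so you are looking at one enantiomer.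

Which atom takes the hydrogen? O6 does: H5-C5 breaks and H5-O6 forms. And which bond separates the two products? That is S8-S2, which breaks, leaving S8 on the carbon side and the benzene ring with S2 on the other.

What is new in the products? In `C[C:5](C)=[S:8]`, C5-S8 rises to a double bond, and C5 bears its two methyl groups and no hydrogen. In `COC(=O)c1ccc([S:2][OH:6])cc1`, S2 bears the ring and a singly bound O6, with the ester group still across the ring.

Barriers from the reactant at its lowest located minimum, in electronic energy, in the gas phase, on geometries optimised at B3LYP-D3(BJ)/def2-SVP. The barrier of this step: 15.4 kcal/mol at B3LYP/def2-SVP; 16.8 kcal/mol at B3LYP-D3(BJ)/def2-SVP; the move, +1.4 kcal/mol. The median move among 96 steps of its class computed alike is +0.7 kcal/mol; the middle eight tenths reach from +0.1 kcal/mol to +1.9 kcal/mol: this step lies inside that span. The steps scatter around the class's median move, +0.7 kcal/mol, by more than its size, so mind the allowance first; take the barrier at B3LYP/def2-SVP of a next step computed alike and add the median of its class; the barrier at B3LYP-D3(BJ)/def2-SVP should lie within 1.2 kcal/mol of that: among the steps counted the allowance covered eight of ten or more. Before anything is added, this step's two barriers stand 1.4 kcal/mol apart; the class's median added gives a sum of 16.1 kcal/mol, 0.7 kcal/mol away: within the allowance. The 96 steps counted do not include this step. Oxidised sulfur needs a larger basis than def2-SVP. This step's barrier is better taken from ωB97M-V/def2-TZVP, which on the same geometries gives 29.6 kcal/mol.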